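Look at the two molecules as drawn before you think about any energy. In `[CH:7]#[N+:8][CH2-:5]` the nitrogen N8 carries a formal positive charge and sits between two carbon ends: C7, which bears one hydrogen, and the methylene carbon C5, which carries the formal negative charge. In `C[C:3](C1CC1)=[CH2:4]` the alkene carbon C3 bears a methyl group and a cyclopropyl ring, while C4 is a plain methylene end. The product `C[C@@:3]1(C2CC2)[CH2:5][N:8]=[CH:7][CH2:4]1` tells you what has to happen: C7-C4 forms, C5-C3 forms, C7-N8 drops to a double bond, and C4-C3 drops to a single bond. The new ring of the product has five members, and the cyclopropyl ring is carried along untouched.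

Now, how high is the barrier? And which of several correct numbers do you mean when you say that? You need a convention, and here it is: the level is ωB97M-V/def2-TZVP//B3LYP-D3(BJ)/def2-SVP in the gas phase and the energies are given in electronic energy, unless something else is named; a barrier is counted from the separated molecules. With that fixed, the saddle point stands at a 10.5 kcal/mol barrier in electronic energy above the separated molecules at ωB97M-V/def2-TZVP//B3LYP-D3(BJ)/def2-SVP in the gas phase.

What happens as you change the kind of energy? With the vibrations' ground-state term included you get an 11.9 kcal/mol barrier in electronic energy with zero-point energy above the separated molecules at ωB97M-V/def2-TZVP//B3LYP-D3(BJ)/def2-SVP in the gas phase. The thermal step then leads to an 11.2 kcal/mol barrier in enthalpy above the separated molecules at ωB97M-V/def2-TZVP//B3LYP-D3(BJ)/def2-SVP in the gas phase. Next in line is a 23.7 kcal/mol barrier in free energy (harmonic, 1 atm) above the separated molecules at ωB97M-V/def2-TZVP//B3LYP-D3(BJ)/def2-SVP in the gas phase.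

What is the treatment of low modes after Grimme? Each vibration's entropy is placed between that of a harmonic oscillator and that of a free rotor, closer to the rotor the softer the vibration is, while zero-point energy and enthalpy stay harmonic. Treated that way, the same saddle point shows a 24.0 kcal/mol barrier in free energy (low modes after Grimme, 1 atm) above the separated molecules at ωB97M-V/def2-TZVP//B3LYP-D3(BJ)/def2-SVP in the gas phase. Change the standard state and you have a 21.8 kcal/mol barrier in free energy (harmonic, 1 M) above the separated molecules at ωB97M-V/def2-TZVP//B3LYP-D3(BJ)/def2-SVP in the gas phase, or, with both changes, a 22.1 kcal/mol barrier in free energy (low modes after Grimme, 1 M) above the separated molecules at ωB97M-V/def2-TZVP//B3LYP-D3(BJ)/def2-SVP in the gas phase.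

What do other levels say about the very same geometries? Side by side, with the saddle point and the minima on both sides kept as optimised at B3LYP-D3(BJ)/def2-SVP, the barrier in electronic energy above the separated molecules in the gas phase comes to 7.6 kcal/mol at B3LYP-D3(BJ)/def2-SVP, 6.7 kcal/mol at PBE0-D3(BJ)/def2-SVP, 8.0 kcal/mol at PBE0-D3(BJ)/def2-TZVP, 11.7 kcal/mol at ωB97X-D/def2-TZVP and 10.5 kcal/mol at ωB97M-V/def2-TZVP. Against the geometry's own level, going from B3LYP-D3(BJ)/def2-SVP to PBE0-D3(BJ)/def2-SVP//B3LYP-D3(BJ)/def2-SVP, in electronic energy in the gas phase, moves the barrier, counted from the separated molecules, by 0.9 kcal/mol, which counts as about the same. Likewise, going from B3LYP-D3(BJ)/def2-SVP to PBE0-D3(BJ)/def2-TZVP//B3LYP-D3(BJ)/def2-SVP, in electronic energy in the gas phase, moves the barrier, counted from the separated molecules, by 0.4 kcal/mol, which counts as about the same. By contrast, going from B3LYP-D3(BJ)/def2-SVP to ωB97X-D/def2-TZVP//B3LYP-D3(BJ)/def2-SVP, in electronic energy in the gas phase, raises the barrier, counted from the separated molecules, by 4.2 kcal/mol.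

And the medium? For toluene, going from the gas phase to a conductor-like polarizable continuum model of toluene at B3LYP-D3(BJ)/def2-SVP, in electronic energy, raises the barrier, counted from the separated molecules, by 1.3 kcal/mol, and going from the gas phase to the SMD (solvation model based on density) continuum model of toluene at B3LYP-D3(BJ)/def2-SVP, in electronic energy, raises the barrier, counted from the separated molecules, by 1.1 kcal/mol. For acetonitrile, going from the gas phase to a conductor-like polarizable continuum model of acetonitrile at B3LYP-D3(BJ)/def2-SVP, in electronic energy, raises the barrier, counted from the separated molecules, by 2.4 kcal/mol, and going from the gas phase to the SMD (solvation model based on density) continuum model of acetonitrile at B3LYP-D3(BJ)/def2-SVP, in electronic energy, raises the barrier, counted from the separated molecules, by 2.1 kcal/mol.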